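The forecaster thought of a concerted retro-cycloaddition on seeing two adjacent nitrogen atoms in a ring. Both carbon-nitrogen bonds would break at once and dinitrogen would leave. The reactant `COC(OC)[C:2]1=[CH:8][CH2:5][N:4]=[N:1][CH2:7]1` is a six-membered ring. Its atoms run C2, C8, C5, N4, N1, C7 and back to C2. C2 and C8 share a double bond, N4 and N1 share another, and the dimethoxymethyl group stands on C2. C5 and C7 are methylene carbons. Two bonds break, C5-N4 and C7-N1. C5-C8 and C2-C7 rise to double bonds, C8-C2 drops to a single bond, and N1-N4 rises to a triple bond. What remains of the ring is the diene `C=CC(=C)C(OC)OC`, and the two nitrogen atoms leave as `N#N`.

The forecaster reasoned that the step would release a great deal of energy because dinitrogen would depart as an exceptionally stable fragment and a conjugated diene would remain. It concluded that the transition state should come early. Both carbon-nitrogen bonds should then be stretched only a short way beyond a single bond. The forecaster mistakenly assumed that the dimethoxymethyl group would act as a weak donor through its oxygens, which in fact sit behind a saturated carbon and withdraw electron density inductively. From that premise it reasoned that the group would mildly support positive or radical-like character at C2 and would slightly lower the barrier. It argued, again mistakenly, that the same effect should favour advance of C7-N1 because that bond would deposit electron density onto C2, whereas a donor would disfavour added electron density there. C5-N4 would lie on the unsubstituted arm. C7-N1 should therefore be a touch longer than C5-N4 at the transition state. The gap should stay small because the substituent would be remote and saturated. The forecaster judged that the barrier should be high enough for the ring to be isolated yet low enough for warming to release nitrogen.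

The optimised ring has C5-N4 measuring 1.51 Å at the reactant end of the path and C7-N1 measuring 1.51 Å. Next comes C5-N4 measuring 1.85 Å at the transition state. The forecast of 2.05 Å for C5-N4 is 0.20 Å longer than the calculated value. The other carbon-nitrogen bond shows C7-N1 measuring 1.81 Å. The forecast of 2.12 Å for C7-N1 is 0.31 Å longer than the calculated value. Between the two, C5-N4 at the transition state, 1.85 Å, is longer than C7-N1, 1.81 Å.

Bond orders are Wiberg bond orders in the IAO basis and charges are IAO charges, at B3LYP-D3(BJ)/def2-SVP. How far has each bond come by the top of the path? The two breaking bonds hold a bond order of 0.58 for C5-N4 at the transition state and a bond order of 0.60 for C7-N1. The carbon skeleton shows a bond order of 1.30 for C5-C8 and a bond order of 1.26 for C2-C7, with a bond order of 1.54 for C8-C2 for the bond between them. The nitrogen pair stands at a bond order of 2.35 for N1-N4. C5-N4 has covered 39% of the way to its product bond order, and C7-N1 has covered 37% of the way to its product bond order. On average the two breaking bonds stand at 38% of their change in bond order. At the transition state, C5-N4 and C7-N1 are about equally far along. The path runs in one stage, and along the path C5-N4 and C7-N1 change together. The blind forecast that the transition state would be early holds: the transition state is early.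

The energy of the step comes last. What follows is electronic energy at ωB97M-V/def2-TZVP on geometries from B3LYP-D3(BJ)/def2-SVP in the gas phase wherever nothing else is named, with each barrier counted from the minimum at the reactant end of the path. From the ring to the diene and dinitrogen, the calculation gives a reaction energy in electronic energy between the minima at the two ends of the path at ωB97M-V/def2-TZVP//B3LYP-D3(BJ)/def2-SVP in the gas phase that comes to -35.7 kcal/mol. On the way, the ring has to pass over a barrier of 12.5 kcal/mol in electronic energy above the minimum at the reactant end of the path at ωB97M-V/def2-TZVP//B3LYP-D3(BJ)/def2-SVP in the gas phase. The blind forecast of 28.0 kcal/mol for the barrier in electronic energy above the minimum at the reactant end of the path at ωB97M-V/def2-TZVP//B3LYP-D3(BJ)/def2-SVP in the gas phase lies 15.5 kcal/mol over the calculated value.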